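`CC[C:5](c1ccc2c(c1)oc(=O)n2C)=[O:6].[IrH+:1]<-1<-2<-3<-4<-5([O:2]CC[NH:7]5C)<-[c]5([c]1([c-]4(C)[c]3(C)[c]52C)C)C`

On both sides of this step Ir1 keeps its methylated carbon ring and its chelate, in which an ethylene bridge joins O2 to N7 and a methyl group sits on N7, while the organic partner keeps the ethyl group on C5 and its fused aromatic carbamate. The step reads `CC[C:5](c1ccc2c(c1)oc(=O)n2C)=[O:6].[IrH+:1]<-1<-2<-3<-4<-5([O:2]CC[NH:7]5C)<-[c]5([c]1([c-]4(C)[c]3(C)[c]52C)C)C>>CC[C@H:5](c1ccc2c(c1)oc(=O)n2C)[OH:6].[Ir+:1]1<-2<-3<-4<-5(<-[c]6([c]2([c]3(C)[c]4([c-]65C)C)C)C)[N:7](C)CC[O:2]1`. The ligands of Ir1 at the start include pentamethylcyclopentadienyl and an amino alkoxide. The whole is neutral, as the charges drawn on the metal and on its ring cancel. The drawing shows a transfer of two hydrogens, one from iridium and one from nitrogen, to a carbonyl group. As drawn, C5-H1 and O6-H7 form, and Ir1-H1 and N7-H7 break. The energies and structures come from OrbMol v2, a neural network potential. The two drawn molecules lie together as one complex at the start and at the end.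

The forecaster saw the structures, the type of step, the method and a remark on the start, but no number. The forecaster reasoned that the strongly donating methylated ring and the anionic alkoxide at O2 made H1 rich in electrons and easily released, while N7 carried an acidic proton in H7. It placed the ketone outside the coordination sphere, with O6 hydrogen-bonded to H7 and C5 facing H1, and took that contact as already paid for in the bound start, leaving the barrier to bond reorganisation alone. It pictured a concerted but uneven transfer, in which the hydride moved first while H7 stayed mostly on N7 at the saddle and only then slid across to O6. It judged the ketone moderately electrophilic, its ethyl group and aryl ring adding bulk and a conjugation partly lost on pyramidalisation, with the meta ring oxygen helping slightly and the para nitrogen pushing back, for a small net electronic effect. It held that the simultaneous proton contact softened the charge separation in the gas phase, and it settled on a modest barrier. For the saddle point it pictured the Ir1-H1 bond stretched only a little and the forming C5-H1 bond still long, at a slightly early point of intermediate character.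

OrbMol v2 imitates ωB97M-V/def2-TZVPD; a small network trained at that level on similar steps corrected the electronic energies. Electronic energies include no zero-point energy, while a hydrogen moves in this step. Barriers are counted from the starting minimum, as gas-phase electronic energy. The step passes over a 16.9 kcal/mol barrier. The barrier starts from a single conformer and arrangement of the partners, and a lower one may exist. End minus start comes to -0.6 kcal/mol, and the two count as level.

The lengths give the order of events. Ir1-H1 is 1.60 Å in the starting form and 1.94 Å at the top of the barrier. C5-H1 passes from 1.21 Å at the top of the barrier to 1.10 Å in the final form. In the starting form N7-H7 is 1.02 Å, at the top of the barrier 1.15 Å. In the final form O6-H7 comes to 0.98 Å. The hydride still bridges metal and carbon at the saddle point, nearer to carbon, while the proton is on the move. No length is given for O6-H7 at the saddle, where the method is less sure. At the top of the barrier the angle N7-H7-O6 comes to 171°. O6-C5 is 1.22 Å in the starting form, 1.33 Å at the top of the barrier and 1.41 Å in the final form. The chelate carries the rest of the change. At the top of the barrier Ir1-N7 stands at 2.10 Å; it is 2.17 Å in the starting form and 1.96 Å in the final form. Ir1-O2 passes from 2.06 Å through 2.00 Å at the top of the barrier to 1.96 Å.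

The comparisons follow. The forecast of 9.0 kcal/mol for the barrier came out 7.9 kcal/mol too low. The guess for C5-H1 at the saddle point, 1.55 Å, lay 0.34 Å too long, and the guess of 1.73 Å for Ir1-H1 in the transition structure lay 0.21 Å too short. Just this one step of the cycle was computed.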